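The path opens at its reactant end, with every bond still as drawn in the allylboron compound `COc1ccc(/[CH:6]=[CH:7]/[CH2:3][B:2](F)F)cc1`. The step as a whole reads `COc1ccc(/[CH:6]=[CH:7]/[CH2:3][B:2](F)F)cc1>>COc1ccc([C@H:6]([CH:7]=[CH2:3])[B:2](F)F)cc1`. As drawn, from left to right, this step is a 1,3-borotropic shift of an allylboron compound.

Read outward from boron, the reactant has B2 bonded to two fluorine atoms and to one carbon, the methylene carbon C3. No formal charge is drawn on B2 or on any other atom of the molecule. C3 carries two hydrogen atoms and is bonded to C7. C7 carries one hydrogen atom and is joined by a double bond to C6. C6 carries one hydrogen atom and a benzene ring, and that ring bears a methoxy group para to C6. The three carbons C3, C7 and C6 thus form an unbranched chain with boron on one end and the aryl group on the other.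

The product is `COc1ccc([C@H:6]([CH:7]=[CH2:3])[B:2](F)F)cc1`. Boron now sits on C6, the carbon that bears the aryl group. C6 has four different substituents in this structure: hydrogen, the aryl group, the difluoroboryl group and C7. It is a stereocentre, drawn with one configuration. C7 and C3 make up a vinyl group on C6, and C3 is its terminal methylene carbon.

Comparing the two structures gives the changes in bonding. As drawn, one bond forms and one breaks: B2-C6 forms and B2-C3 breaks. The carbon chain changes its bonding pattern in the same step: C3-C7 rises to a double bond and C7-C6 drops to a single bond. The reacting atoms are therefore B2, C3, C7 and C6. Boron has three bonds on each side of the arrow, and its two fluorine atoms stay on it. No hydrogen atom changes its carbon, and the three carbons stay linked in the same sequence, with C7 in the middle. The aryl group stays on C6 and the methoxy group stays on the ring. The one atom that changes its place in the drawing is boron, which passes from one end of the chain to the other.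

A bond's progress is the share made of its change in Wiberg bond order from end to end of the path; the energies, electronic, in the gas phase, at B3LYP-D3(BJ)/def2-SVP, count from the minimum at the reactant end of the path. 33.0 kcal/mol is the barrier, +6.6 kcal/mol the reaction energy. The saddle point has B2-C6 at 1.80 Å (bond order 0.54) and B2-C3 at 1.88 Å (bond order 0.49). 53%: so far, on the mean, the two forming and breaking bonds have come at the saddle point; over 155 steps of the class, computed alike, the median is 54%, and the middle eight tenths run from 50% to 59%: this step lies inside that span. Up to a reaction energy of +4.5 kcal/mol, their median, these steps make up the less uphill half, with saddle points at a median of 53%; the other half at 54%: within a point of each other: in this class the two halves do not part; this step is of the more uphill half. Three classes, computed alike and ordered by their median reaction energies, each with that median and, behind it, the median of how far the bonds have come at its saddle points: 292 steps of the kind a [4+2] cycloaddition of an alpha-oxoketene with an alkyne to a 4H-pyran-4-one: -58.4 kcal/mol, 24%; 206 steps of the kind a propargyl Claisen-type [3,3]-sigmatropic rearrangement to an allene: -23.6 kcal/mol, 39%; this step's own class, 155 steps: +4.5 kcal/mol, 54%. In this step's class the bonds have come within 5 points of the class's median in eight of ten or more of the steps: so much to allow for on a next step of the class.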